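What did the forecaster think first on seeing `CC(C)/[CH:8]=[N+:4](/C)[CH2-:6].CS[C:3]#[CH:9]>>CS[C:3]1=[CH:9][C@@H:8](C(C)C)[N:4](C)[CH2:6]1`? The forecaster reasoned that this path should release a great deal of energy, with pi bonds traded for sigma bonds. The transition state should then stand well before the product, early on the path. The step drawn here, read from left to right, is a 1,3-dipolar cycloaddition of an azomethine ylide to an alkyne. Partner A is `[CH2-:6]/[N+:4](C)=[CH:8]\C(C)C`, which bears N4, C6 and C8, and partner B is `[CH:9]#[C:3]SC`, which bears C3 and C9.

Now read the structures with me. C6 is a bare methylene end, C8 carries the isopropyl group, and N4, with its methyl group, stands between them. On the other partner the methylthio group is bonded to C3, and C9 carries a hydrogen. The new bonds are C8-C9 and C6-C3, so a five-membered ring closes.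

What would you make of those groups? The forecaster reasoned that C6 would hold most of the negative charge and stand open to attack. The isopropyl group was thought to get in the way at C8. The forecaster argued that the methylthio group would feed lone-pair density into the triple bond and leave C3 as the electrophilic end. The forecaster expected the pairing of C6 with C3 to give a C6-C3 contact shorter than the C8-C9 contact at the transition state. The forecaster reasoned that partner A had no ester or aryl group to settle it and that the sulfur atom activated partner B. It judged that both points would keep the barrier down.

Now to the calculation. How high is the climb? The level is M06-2X/def2-TZVP//B3LYP-D3(BJ)/def2-SVP in the gas phase, the energies are given in electronic energy and a barrier is counted from the complex of the two partners, unless something else is named. The calculation puts the climb at a barrier of 3.0 kcal/mol at M06-2X/def2-TZVP//B3LYP-D3(BJ)/def2-SVP in the gas phase, in electronic energy, above the complex of the two partners. The blind forecast of 9.0 kcal/mol for the barrier in electronic energy above the complex of the two partners at M06-2X/def2-TZVP//B3LYP-D3(BJ)/def2-SVP in the gas phase proved 6.0 kcal/mol too high. Over the whole path you then have a reaction energy of -77.5 kcal/mol at M06-2X/def2-TZVP//B3LYP-D3(BJ)/def2-SVP in the gas phase, in electronic energy, between the minima at the two ends of the path.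

What does each partner spend on reshaping itself? The electronic distortion energy of partner A at B3LYP-D3(BJ)/def2-SVP in the gas phase, 4.3 kcal/mol, and that of partner B, 4.4 kcal/mol, are about the same. Against that stands an electronic interaction energy of -15.1 kcal/mol between the two distorted partners at the transition state at B3LYP-D3(BJ)/def2-SVP in the gas phase. Next, look at the frontier orbitals. Partner A has the HOMO of partner A at -4.1 eV at B3LYP-D3(BJ)/def2-SVP and the LUMO of partner A at 0.1 eV at B3LYP-D3(BJ)/def2-SVP. Partner B has the HOMO of partner B at -6.2 eV at B3LYP-D3(BJ)/def2-SVP and the LUMO of partner B at -0.1 eV at B3LYP-D3(BJ)/def2-SVP. Which pairing has the narrower gap? The gap from the HOMO of partner B to the LUMO of partner A at B3LYP-D3(BJ)/def2-SVP, 6.2 eV, is larger than the gap from the HOMO of partner A to the LUMO of partner B at B3LYP-D3(BJ)/def2-SVP, 4.0 eV.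

Does the path stop anywhere on the way? The path has a single stage. Its saddle point has a single imaginary frequency of 217i cm-1. How far apart are the reacting carbons there? The optimised structure has C8-C9 at 2.50 Å at the transition state. The forecast of 2.48 Å for C8-C9 proved 0.02 Å too short, which counts as a hit. Turn to the other contact, where you find C6-C3 at 2.62 Å. The forecast of 2.20 Å for C6-C3 proved 0.42 Å too short. The guess that C6-C3 would be the shorter contact did not hold. In the finished ring the calculation has C8-C9 at 1.51 Å at the product end of the path and C6-C3 at 1.51 Å.

How much bonding is there at the saddle point? The bond orders are of Wiberg's kind, in the IAO basis and the charges are IAO charges, at B3LYP-D3(BJ)/def2-SVP. The new contacts carry a C8-C9 bond order of 0.20 at the transition state and a C6-C3 bond order of 0.16. The bonds of the partners stand at a C8-N4 bond order of 1.34, a C6-N4 bond order of 1.35 and a C9-C3 bond order of 2.57. Does charge pass between the partners? Partner A has given up 0.17 e of charge at the transition state, and partner B has taken up 0.17 e of charge at the transition state. How far have the forming bonds come? C8-C9 has covered 16% of the way to its product bond order at the transition state, and C6-C3 has covered 13% of the way to its product bond order. On average the two forming bonds stand at 14% of their change in bond order. As for the place of the saddle point on the path, the blind forecast that the transition state would be early holds: this is an early transition state.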